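The bonds to be made and broken are read from the two sides of `FC(F)(F)/[CH:2]=[CH:7]/[CH:4]=[CH2:9].C[C:8]#[C:3]C#N>>C[C:8]1=[C:3](C#N)[C@@H:2](C(F)(F)F)[CH:7]=[CH:4][CH2:9]1`. The step drawn here, read from left to right, is a Diels-Alder reaction with an alkyne as the dienophile. Two bonds form, C9-C8 and C2-C3, and each joins an end of the diene to a carbon of the alkyne. No link between two atoms breaks. The diene `[CH2:9]=[CH:4]/[CH:7]=[CH:2]/C(F)(F)F` is a chain with double bonds between C2 and C7 and between C4 and C9; C2 carries a trifluoromethyl group and one hydrogen, and C9 is a methylene end. The alkyne `C[C:8]#[C:3]C#N` has its triple bond between C8 and C3; C8 carries a methyl group and C3 a cyano group. The product `C[C:8]1=[C:3](C#N)[C@@H:2](C(F)(F)F)[CH:7]=[CH:4][CH2:9]1` is a single molecule with a six-membered ring of carbon atoms. C9-C4 drops to a single bond. C7-C2 drops to a single bond. C4-C7 rises to a double bond. C8-C3, triple in the alkyne, is drawn double in the product, with the methyl and cyano groups on its two carbons. C2 is a stereocentre, drawn as one configuration, bearing hydrogen and the trifluoromethyl group. C9 is a ring methylene. Electronic energies in the gas phase are used throughout; one set of geometries, optimised at B3LYP-D3(BJ)/def2-SVP, serves both levels; a reaction energy is the difference between the separate, relaxed molecules of the two sides. At M06-2X/def2-TZVP this step's reaction energy is -59.6 kcal/mol; at ωB97M-V/def2-TZVP it is -63.3 kcal/mol, a shift of -3.7 kcal/mol. For this class (393 counted steps), the same change of level shifts the reaction energy by -3.6 kcal/mol in the median, by -4.7 kcal/mol to -2.4 kcal/mol in eight of ten; this step, one of those counted, lies inside that span. For a further step of this class, the class's rule gives that step's reaction energy at ωB97M-V/def2-TZVP as the one at M06-2X/def2-TZVP less 3.6 kcal/mol, usually to within 1.2 kcal/mol (how far that span reaches from its median); the margin tells how well the one level can stand in for the other in this class, not how accurate either is. On this step: -59.6 kcal/mol less 3.6 kcal/mol gives -63.2 kcal/mol, against -63.3 kcal/mol at ωB97M-V/def2-TZVP; the difference, 0.1 kcal/mol, is inside the margin; the rule aside, 3.7 kcal/mol separates the value at M06-2X/def2-TZVP from the value at ωB97M-V/def2-TZVP.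

How often such an estimate holds was counted on some computed cases of the class; for further cases it may hold less often.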